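`FC(F)(F)[C:1]#[N+:6][S-:4].COC[C:3](c1ncco1)=[O:8]`

The bonds to be made and broken lie among C1, N6, S4, C3 and O8 in this drawing: `FC(F)(F)[C:1]#[N+:6][S-:4].COC[C:3](c1ncco1)=[O:8]>>COC[C@:3]1(c2ncco2)[S:4][N:6]=[C:1](C(F)(F)F)[O:8]1`.

As drawn, from left to right, this step is a 1,3-dipolar cycloaddition of a nitrile sulfide to a carbonyl group.

Two bonds have to be made: C1-O8 and S4-C3. No bond is broken outright. C1-N6 is drawn as a triple bond on the left and as a double bond on the right, and O8-C3 drops to a single bond.

The left side has two molecules. The nitrile sulfide `FC(F)(F)[C:1]#[N+:6][S-:4]` is a short chain with N6 in the middle and C1 and S4 at its ends. C1 carries a trifluoromethyl group, N6 has a formal positive charge and S4 has a formal negative charge. Its partner `COC[C:3](=[O:8])c1ncco1` is a ketone with O8 double-bonded to C3. C3 also carries a methoxymethyl group and an oxazole ring, attached through the ring carbon that stands between the ring's nitrogen and oxygen.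

The right side has one molecule, `COC[C@@:3]1(c2ncco2)[O:8][C:1](C(F)(F)F)=[N:6][S:4]1`. Its new five-membered ring consists of C3, S4, N6, C1 and O8, which makes two carbons, one nitrogen, one sulfur and one oxygen. The product has no formal charges. C3 has three neighbours on the left and four on the right: S4, O8, the methoxymethyl group and the oxazole ring. These four are all different, and the drawing fixes one configuration at C3.

Reaction energies are differences between the separate, relaxed molecules of the two sides; the geometries come from B3LYP-D3(BJ)/def2-SVP and stay the same at both levels; the energies are electronic, in the gas phase. This step's reaction energy reads -29.2 kcal/mol at B3LYP/def2-SVP and -36.8 kcal/mol at B3LYP-D3(BJ)/def2-SVP, a shift of -7.6 kcal/mol. In this class, with 63 steps counted, the shift has its median at -7.3 kcal/mol; -9.4 kcal/mol to -5.6 kcal/mol holds eight of ten; this step, one of those counted, lies inside that span. As to a further step of the class, take 7.3 kcal/mol off its reaction energy at B3LYP/def2-SVP to estimate the one at B3LYP-D3(BJ)/def2-SVP, allowing 2.1 kcal/mol (how far that span reaches from its median); what the margin covers is the shift's spread among the counted steps, not the error of either level. This step by the rule: -29.2 kcal/mol less 7.3 kcal/mol comes to -36.5 kcal/mol; the value computed at B3LYP-D3(BJ)/def2-SVP is -36.8 kcal/mol, 0.3 kcal/mol away, inside the margin. This step's reaction energy is better taken from ωB97M-V/def2-TZVP, which on the same geometries gives -46.4 kcal/mol.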